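Which groups sit on or next to the reacting atoms in `O=c1o[cH:3][cH:8][cH:4][cH:5]1.COC(OC)[CH:9]=[CH2:7]>>COC(OC)[C@H:9]1[C@@H:5]2C(=O)O[C@@H:3]([CH:8]=[CH:4]2)[CH2:7]1`?

The step drawn here, read from left to right, is a Diels-Alder reaction of a 2-pyrone with an alkene.

In the pyrone `O=c1[cH:5][cH:4][cH:8][cH:3]o1`, the ring holds one oxygen, a carbonyl carbon and four further carbons, C3, C8, C4 and C5, each bearing one hydrogen. C3 is bonded to the ring oxygen. C5 is bonded to the carbonyl carbon. These two carbons are the ends of the chain C3, C8, C4, C5.

What does the alkene carry? In `[CH2:7]=[CH:9]C(OC)OC`, C7 is a methylene end. C9 bears one hydrogen and a carbon that holds two methoxy groups and a hydrogen.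

Which bonds change? C5-C9 forms, joining the carbon next to the carbonyl carbon to the alkene carbon with the methoxy-bearing substituent. C3-C7 forms, joining the carbon next to the ring oxygen to the methylene end. C9-C7 drops to a single bond. In the pyrone ring, C8-C3 and C5-C4 each drop to a single bond, and C4-C8 rises to a double bond.

What is new in the product? `COC(OC)[C@@H:9]1[CH2:7][C@@H:3]2[CH:8]=[CH:4][C@H:5]1C(=O)O2` contains a new ring of six carbons. The ring oxygen and the carbonyl carbon now form a two-atom bridge between C3 and C5.

B3LYP-D3(BJ)/def2-SVP for energies, geometries and harmonic frequencies alike, ideal gases at 298.15 K and 1 atm each; in this class two molecules meet at the saddle point, and barriers count from the separated molecules. From electronic to Gibbs free energy a barrier adds three changes: zero-point energy, thermal enthalpy, and entropy times minus the temperature. In free energy the barrier of this step reads 29.9 kcal/mol, in electronic energy 14.6 kcal/mol: they differ by the correction, +15.3 kcal/mol. At the saddle point the two partners travel and tumble as one body; the free motion that is lost shows in the entropy term, +14.4 kcal/mol by itself. 180 of this class's steps give a median correction of +15.5 kcal/mol; their middle four fifths span +14.8 kcal/mol to +16.3 kcal/mol; the step told here lies inside that range. Adding 15.5 kcal/mol to the electronic barrier of each of these steps gave the one in free energy to within 0.8 kcal/mol in at least four cases in five: the margin to keep. On this step the rule predicts 30.1 kcal/mol, the calculation finds 29.9 kcal/mol, 0.2 kcal/mol away, inside the margin.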